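On the left of `COc1cccc([C:4](=O)[O:8]/[CH:6]=[CH:7]\[C:9](C)=[O:5])c1>>COc1cccc([C:4](=O)[O:5]/[C:9](C)=[CH:7]\[CH:6]=[O:8])c1`, C4 is the carbonyl carbon of an ester group; it bears a benzene ring with a methoxy group meta to C4, and O8 links it to the alkene carbon C6. The step drawn here, read from left to right, is a 1,5-shift of an acyl group between the two oxygens of an enol ester of a 1,3-dicarbonyl compound. C6 bears one hydrogen and is double-bonded to C7, which also bears one hydrogen. C7 is joined to C9, the carbonyl carbon of a methyl ketone, and O5 is the ketone oxygen. O8 and C9 are drawn on the same side of the C7-C6 double bond. The atoms C4, O8, C6, C7, C9 and O5 form one connected chain, with the acyl carbon at one end and the ketone oxygen at the other. The aryl group, its methoxy group, the carbonyl oxygen on C4 and the methyl group on C9 appear on both sides of the arrow, with their own bonds unchanged. One bond forms and one breaks: O8-C4 breaks and O5-C4 forms. Four bonds of the chain between the two oxygens change their order. O5-C9 drops to a single bond, C9-C7 rises to a double bond, C7-C6 drops to a single bond and C6-O8 rises to a double bond. The product is an enol ester whose ester oxygen is O5, on the methyl-bearing carbon C9, and its new aldehyde group consists of C6, with its hydrogen, and O8. O5 and C6 are drawn on the same side of the new C9-C7 double bond. Geometries from B3LYP-D3(BJ)/def2-SVP; on them electronic energies in the gas phase, barriers from the reactant at its lowest located minimum. This step's barrier reads 24.4 kcal/mol at M06-2X/def2-TZVP and 21.7 kcal/mol at ωB97M-V/def2-TZVP, a move by -2.7 kcal/mol. The class's own record, 160 steps computed alike: a median move of -2.1 kcal/mol, eight of ten from -2.6 kcal/mol to -1.7 kcal/mol: this step lies under the lower end of that span. What to allow for on a next step of this class computed alike: 0.5 kcal/mol around the barrier at M06-2X/def2-TZVP with the class's median added, as in eight of ten or more of these steps. Held against this step: the sum, 22.3 kcal/mol, lies 0.6 kcal/mol from the barrier at ωB97M-V/def2-TZVP, 21.7 kcal/mol: outside the allowance.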